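Notes to self on a four-carbon ring closure, forecast against calculation.

What the forecaster could see: the two drawn structures, the list of bonds that change, the level and the medium. What it could not see: any number from the calculation. The open compound is `C[C:8](=[C:6](O)O)/[CH:9]=[CH:3]\N` and the closed one is `C[C:8]1=[CH:9][C@H:3](N)[C:6]1(O)O`. Read off the drawing: C6 carries two hydroxyl groups, C8 carries a methyl group, C3 carries the amino group, and C9 sits between C8 and C3. The chain runs C6, C8, C9, C3, so joining its two ends gives a four-membered ring. C6-C3 forms. C6-C8 drops to a single bond, C8-C9 rises to a double bond, and C9-C3 drops to a single bond.

Now the forecast. The forecaster reasoned that both chain ends bear donating groups, so that no push-pull pairing would ease the closure. It expected the diene to close about as reluctantly as an unsubstituted one. The forecaster argued that the new single bond would not repay the conjugation given up on closing a small ring, so the step should cost energy overall. It thought that the donor groups would push the product energy up further, and it expected a barrier slightly above that of the parent diene. From an energy-costing step the forecaster inferred that the transition state should lie toward the product side, that is, late. For the geometry it expected the two ends to stand beyond a formed bond but inside a mere contact, and it reasoned that a late saddle point should compress that distance somewhat.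

On to the calculation, geometry before energy. The reacting atoms form a ring of four atoms at the saddle point, and the path has a single stage. The optimised saddle point has a single imaginary frequency of 527i cm-1. Its key separation is a C6-C3 distance of 2.25 Å at the transition state, to be set beside a C6-C3 distance of 1.60 Å at the product end of the path. The blind forecast of 2.12 Å for C6-C3 at the transition state came out 0.13 Å too short, which counts as a hit.

Next question: how far along are the bonds? A convention to fix for my later reading: by bond order is meant the Wiberg bond order in the IAO basis, by charge the IAO charge, at B3LYP-D3(BJ)/def2-SVP. The new bond appears as C6-C3 with a bond order of 0.43 at the transition state. Along the old chain I find C6-C8 with a bond order of 1.25, C8-C9 with a bond order of 1.52 and C9-C3 with a bond order of 1.31. As a measure of progress, C6-C3 has covered 44% of the way to its product bond order. Where that puts the saddle point on the path: the blind forecast that the transition state would be late does not hold: the transition state is central.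

A quick look at the charges on the two ends. C6 goes from a charge of 0.31 e on C6 at the reactant end of the path to a charge of 0.33 e on C6 at the transition state. C3 goes from a charge of -0.02 e on C3 at the reactant end of the path to a charge of -0.06 e on C3 at the transition state.

Finally the energies. Convention, stated once: unless something else is named, an energy here is an electronic energy at ωB97M-V/def2-TZVP on geometries from B3LYP-D3(BJ)/def2-SVP in the gas phase, and a barrier is counted from the minimum at the reactant end of the path. Closing the ring comes with a 6.8 kcal/mol reaction energy in electronic energy between the minima at the two ends of the path at ωB97M-V/def2-TZVP//B3LYP-D3(BJ)/def2-SVP in the gas phase. For the height of the saddle point I checked two other functionals on the same geometries. One gives a barrier in electronic energy above the minimum at the reactant end of the path at B3LYP-D3(BJ)/def2-SVP in the gas phase that comes to 53.2 kcal/mol. The other gives a barrier in electronic energy above the minimum at the reactant end of the path at M06-2X/def2-TZVP//B3LYP-D3(BJ)/def2-SVP in the gas phase that comes to 54.8 kcal/mol. The reference value for these notes is a barrier in electronic energy above the minimum at the reactant end of the path at ωB97M-V/def2-TZVP//B3LYP-D3(BJ)/def2-SVP in the gas phase that comes to 52.9 kcal/mol. As to the barrier, the blind forecast of 38.0 kcal/mol for the barrier in electronic energy above the minimum at the reactant end of the path at ωB97M-V/def2-TZVP//B3LYP-D3(BJ)/def2-SVP in the gas phase came out 14.9 kcal/mol too low.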